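Here is the step: `[Pd:2]([Br:5])([C@@H:6]([CH2:3]c1ccc(Cl)c2c(c(-c3nn[nH]n3)c[nH]c21)=O)C(OC)=O)<-[P:1](C(C)(C)C)(C(C)(C)C)C(C)(C)C>>[PdH:2]<-1(<-[P:1](C(C)(C)C)(C(C)(C)C)C(C)(C)C)(<-[CH:6](C(OC)=O)=[CH:3]1c1ccc(Cl)c2c(=O)c(c[nH]c12)-c1nn[nH]n1)[Br:5]`. I start at the far end, on the tetrazole ring, all nitrogen apart from the carbon that ties it to the quinolone core. That carbon sits on the ring carbon beside the ring carbonyl. Moving on through the core, I pass the ring nitrogen with its hydrogen, then reach the benzene half. Its chlorine sits next to the junction carbon under the carbonyl, and the far end of that half, beside the junction carbon bearing the ring nitrogen, carries C3. C3 has two hydrogens, and I call the one that moves H3. C3-C6 is the next bond, and C6 carries the methyl ester and, at last, Pd2.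

The energies and structures were taken from a neural network potential named OrbMol v2. In the starting complex Pd2 holds tri-tert-butylphosphine and bromide. What happens here is the loss of a beta hydrogen from a palladium alkyl to the metal. As drawn, Pd2-H3 forms, and C3-H3 breaks; C3 joins Pd2 as part of the bound alkene. At the other end of the drawing the ester stays on C6, the quinolone stays on C3, and the tetrazole and chlorine are untouched. Arrows in the drawing mark atoms through which ligands lend electrons to the metal, and neighbouring carbons with arrows are held side-on as one unit.

Now for what the drawing leaves open. Does the metal touch anything beyond its drawn bonds at the start? At the start H3 and C3 are held by Pd2 in an agostic contact, which the drawing omits. Which atoms face each other across Pd2? On Pd2, C6 lies opposite P1 at the start and the former H3 opposite Br5 at the end; rearranged forms were not computed. How do the ester and the quinolone sit on the new alkene? The bound alkene ends with its two groups on opposite sides of the double bond.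

Now the shape, point by point, starting with the hydrogen on its way over. C3-H3 passes from 1.23 Å in the first minimum to 1.64 Å at the transition state. Then the metal end of that same hydrogen. At the saddle point Pd2-H3 is 1.54 Å, in the second minimum 1.51 Å. At the saddle point the angle P1-Pd2-H3 is 83°, in the second minimum 76°. The carbons on the metal come next. In the first minimum Pd2-C3 is 2.26 Å, at the transition state 2.23 Å. Pd2-C6 measures 2.15 Å at the saddle, against 2.05 Å in the first minimum and 2.32 Å in the second minimum. At the saddle point C6-C3 is 1.41 Å; it is 1.47 Å in the first minimum and 1.36 Å in the second minimum. The ligands finish the picture. Pd2-P1 comes to 2.34 Å in the transition structure, against 2.39 Å in the first minimum and 2.31 Å in the second minimum. Pd2-Br5 goes from 2.45 Å in the first minimum to 2.50 Å at the saddle and to 2.57 Å in the second minimum.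

OrbMol v2 approximates ωB97M-V/def2-TZVPD; a small network trained at this level on similar steps corrected the electronic energies. Now the energies, with one bookkeeping line first. Values are gas-phase electronic energy, measured from the starting form. The step climbs over a 1.5 kcal/mol barrier. The path was traced from a single initial conformer. The end lies 4.1 kcal/mol below the start. In one direction, forward or back, the barrier is near the error of the method. The electronic energies include no zero-point energy, while a hydrogen moves in this step. Just this one step of the cycle was computed.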